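Question: for the ring opening `C=C1[C-:1](C)[C@@H:9](N)[N+:4]1=C>>C=C(/[C:1](C)=[CH:9]/N)[N:4]=C`, follow the path from the reactant end to the product end and say where the transition state lies and how high the barrier is.

Answer. Start with what the drawn structures show. The reactant `C=C1[C-:1](C)[C@@H:9](N)[N+:4]1=C` holds a four-membered ring made of three carbon atoms and one nitrogen atom. C1 carries a formal negative charge and a methyl group. C9 is its neighbour in the ring; it bears one hydrogen and an amino group, and it is bonded on its other side to N4. N4 carries a formal positive charge and a double bond to a methylene group outside the ring. The fourth ring atom is a carbon that joins N4 to C1 and bears an exocyclic methylene group of its own.

The product `C=[N:4]C(=C)/[C:1](C)=[CH:9]/N` is an open chain with no formal charges. Setting the two drawings side by side names the bonds that change. C9-N4 breaks, so the ring is gone. C1-C9 rises to a double bond, with the methyl group at one end and the amino group at the other. N4 keeps its double bond to the methylene group and its single bond to the carbon that bears the other methylene group.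

Three things are open. Does the path hold one stage or several? Where on it does the transition state lie? How high is the barrier?

Two conventions come in front of the numbers. For the bonds, the bond orders are of Wiberg's kind, in the IAO basis and the charges are IAO charges. For the energies, unless something else is named, an energy here is an electronic energy at B3LYP-D3(BJ)/def2-SVP in the gas phase, and a barrier is counted from the minimum at the reactant end of the path.

On the shape of the path, the path runs in one stage.

Now walk along it, and keep an eye on the ring bond between the carbon that bears the amino group and the positively charged nitrogen. At the start of the stretch the thing to look at is how long that bond is: 2% into the stretch of the path in which the bonds change, the electronic energy at B3LYP-D3(BJ)/def2-SVP in the gas phase stands at 1.0 kcal/mol above the minimum at the reactant end of the path; C9-N4 is 1.59 Å long (bond order 0.78).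

The next thing to ask is where the energy reaches its top. In the calculation, the transition state comes at 25% of the stretch of the path in which the bonds change, and judged by how far the bond changes have come, the transition state is early. How far along does the breaking bond reach its midpoint? The bond orders say that C9-N4 is half changed at 39% of the stretch of the path in which the bonds change.

Beyond the top, the same two atoms are again the place to look, now toward the product end of the stretch: 73% into the stretch of the path in which the bonds change, the electronic energy at B3LYP-D3(BJ)/def2-SVP in the gas phase stands at 10.7 kcal/mol below the minimum at the reactant end of the path; C9-N4 is 2.19 Å long (bond order 0.12).

What remains is the height of the top itself. The path's own level yields a barrier in electronic energy above the minimum at the reactant end of the path at B3LYP-D3(BJ)/def2-SVP in the gas phase that comes to 2.3 kcal/mol. A single-point energy on the same geometries puts beside it a barrier in electronic energy above the minimum at the reactant end of the path at ωB97M-V/def2-TZVP//B3LYP-D3(BJ)/def2-SVP in the gas phase that comes to 3.0 kcal/mol.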